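The nitro member is drawn as `O=[N+]([O-])[C:9]1=[CH:5][C@H:1]2O[C@@H:7]1[CH:2]=[CH:8]2>>O=[N+]([O-])[C:9]#[CH:5].o1[cH:1][cH:8][cH:2][cH:7]1`, and the 3,5-difluorophenyl member as `Fc1cc(F)cc([C:9]2=[CH:5][C@@H:1]3O[C@H:7]2[CH:2]=[CH:8]3)c1>>Fc1cc(F)cc([C:9]#[CH:5])c1.o1[cH:1][cH:8][cH:2][cH:7]1`. As drawn, from left to right, either reaction is a retro-Diels-Alder loss of an alkyne from a 7-oxanorbornadiene to a furan.

The single change between the two structures stands on C9: the nitro member carries a nitro group there, bonded through its nitrogen, and the 3,5-difluorophenyl member carries a six-membered carbon ring, bonded through one ring carbon, with a fluorine atom on each of the two positions meta to that carbon. The rest of the skeleton is common to both reactants. Its bridgehead carbons, C1 and C7, are linked by three bridges: one oxygen atom, the doubly bonded pair C8 and C2, and the doubly bonded pair C5 and C9. Two bonds break in both reactions, C1-C5 and C7-C9, and no bond forms between atoms that start unbonded. C9-C5 rises to a triple bond. C1-C8 and C2-C7 each rise to a double bond, and C8-C2 drops to a single bond. The varied group sits directly on a reacting atom: C9 is one end of the breaking bond C7-C9 and keeps the group in the product. Its neighbour C5 bears a hydrogen and is one end of the breaking bond C1-C5. Each reaction gives two molecules: furan, which contains C1, C8, C2, C7 and the bridging oxygen, and an alkyne built from C9 and C5, carrying the nitro group in the nitro member and the difluorophenyl ring in the 3,5-difluorophenyl member.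

No structure is optimised anew in the solvent model: the geometries are the gas-phase ones; the zero of both barriers is the reactant at its lowest located minimum; two barriers that lie 1.0 kcal/mol or less apart count as too close to call; the kind of energy and the level stay the same throughout: electronic energy, at B3LYP-D3(BJ)/def2-SVP. In the gas phase the calculation gives 40.6 kcal/mol for the nitro member and 35.0 kcal/mol for the 3,5-difluorophenyl member, a gap of 5.6 kcal/mol with the 3,5-difluorophenyl member as the lower. The barriers in a conductor-like polarizable continuum model of toluene are 40.2 kcal/mol for the nitro member and 35.5 kcal/mol for the 3,5-difluorophenyl member; the gap is 4.7 kcal/mol, and the lower barrier is the 3,5-difluorophenyl member's. Set against the gas phase, the conductor-like model of toluene moves the nitro member's barrier by -0.4 kcal/mol and the 3,5-difluorophenyl member's by +0.5 kcal/mol; taken as the 3,5-difluorophenyl member's barrier less the nitro member's, the gap is -5.6 kcal/mol in the gas phase and -4.7 kcal/mol in the conductor-like model of toluene, a move of 0.9 kcal/mol. With 202 pairs of 157 reactions of this class counted, barriers move by 0.1 kcal/mol in the median, gaps by 0.1 kcal/mol, each taken without its sign; in eight of ten pairs the gap moves by 0.2 kcal/mol at most; the order that is called in the gas phase, in 95 pairs, stands in the conductor-like model of toluene in 93, is turned round in none and is too close to call in 2; the count takes in this pair too. For a further pair of this class, take the gap in the gas phase as the estimate of the gap in the conductor-like model of toluene, usually to within 0.2 kcal/mol; a barrier by itself moves by 0.1 kcal/mol in the median, no further than a gap (0.1 kcal/mol); what is counted is what the change of medium does to a pair's gap, not the error of the continuum model. Worked on this pair: a move of 0.9 kcal/mol, beyond the allowance of 0.2 kcal/mol; the order of the two holds, with the 3,5-difluorophenyl member the lower in the gas phase as in the conductor-like model of toluene.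

How often such an estimate holds was counted on some computed cases of the class; for further cases it may hold less often.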